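On seeing `C[CH:7](C)[CH2:5][CH:2](N)[C:4](C)(N)[OH:3]` fall apart into `C[C:4](N)=[O:3]`, `[CH2:5]=[CH:2]N` and `C[CH2:7]C`, the forecaster pictured a closed loop of six atoms, O3, H3, C7, C5, C2 and C4, around which everything would happen in one sweep. As drawn, the hydroxyl hydrogen H3 leaves O3 and ends up on C7. The O3-H3 bond breaks, C7-H3 forms, and the two carbon-carbon bonds C4-C2 and C7-C5 break. What remains of the chain becomes an amide carbonyl at C4 and an enamine double bond between C2 and C5.

The forecaster reasoned that three single bonds are given up against one new single bond and two new double bonds, so the climb should be costly. It thought that the amide and the enamine among the products would pull the cost down again somewhat. It also argued that the amino group on C2 should help C2 let go of C4. Weighing the two carbon-carbon cleavages against that pull, the forecaster guessed its barrier.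

For the geometry, the forecaster expected the hydrogen to sit roughly midway on its trip from O3 to C7, with O3-H3 clearly stretched. It thought that C7-C5 should be substantially but not completely parted, because a fragmentation of this sort would spread its changes evenly over the loop. With the hydrogen midway and the carbon bonds partly open, the forecaster concluded that the saddle point would lie in the middle of the path.

Now to the calculation, geometry before energy. The hydroxyl bond starts with an O3-H3 distance of 0.97 Å at the reactant end of the path, and the optimised saddle point has an O3-H3 distance of 1.13 Å at the transition state. On this hydrogen contact, the forecast of 1.25 Å for O3-H3 was 0.12 Å too long, which counts as a hit. The partner contact on the carbon side shows a C7-H3 distance of 1.49 Å. Turning to the isopropyl end of the chain, the bond begins with a C7-C5 distance of 1.55 Å at the reactant end of the path and stands at a C7-C5 distance of 2.39 Å at the transition state. The forecast of 2.20 Å for C7-C5 was 0.19 Å too short. For the other carbon-carbon cleavage, C4-C2 at the transition state, 2.09 Å, is shorter than C7-C5, 2.39 Å. The vibration that carries the molecule over the top has a single imaginary frequency of 1105i cm-1; of the stretching of the four forming and breaking bonds in the imaginary mode, O3-H3 makes up 47%, and of the stretching of the four forming and breaking bonds in the imaginary mode, C7-H3 makes up 47%.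

How far has each bond come? A word on conventions: the charges are IAO charges and the bond orders are of Wiberg's kind, in the IAO basis, at B3LYP-D3(BJ)/def2-SVP. Going round the loop, O3-H3 has covered 38% of the way to its product bond order at the transition state, and C7-H3 has covered 34% of the way to its product bond order. For the carbon skeleton, C4-C2 has covered 56% of the way to its product bond order, and C7-C5 has covered 65% of the way to its product bond order. The changes are thus spread less evenly than the forecaster expected, with the carbon-carbon cleavages ahead of the hydrogen transfer. Over the whole loop, on average the four forming and breaking bonds stand at 48% of their change in bond order. As to where the saddle point lies, the blind forecast that the transition state would be central holds: the transition state is central.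

That leaves the height of the climb. For the energies, what follows is electronic energy at M06-2X/def2-TZVP on geometries from B3LYP-D3(BJ)/def2-SVP in the gas phase wherever nothing else is named, with each barrier counted from the minimum at the reactant end of the path. The fragmentation comes with a 4.2 kcal/mol reaction energy in electronic energy between the minima at the two ends of the path at M06-2X/def2-TZVP//B3LYP-D3(BJ)/def2-SVP in the gas phase. Getting over the top requires a 92.9 kcal/mol barrier in electronic energy above the minimum at the reactant end of the path at M06-2X/def2-TZVP//B3LYP-D3(BJ)/def2-SVP in the gas phase. Against this figure, the blind forecast of 55.0 kcal/mol for the barrier in electronic energy above the minimum at the reactant end of the path at M06-2X/def2-TZVP//B3LYP-D3(BJ)/def2-SVP in the gas phase was 37.9 kcal/mol too low.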